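Which bonds do you have to make and break to get across `FC(F)(F)[C:5]([CH:2]=[CH2:6])=[O:1].CCO[CH:8]=[CH2:9]>>CCO[C@@H:8]1[O:1][C:5](C(F)(F)F)=[CH:2][CH2:6][CH2:9]1`? The step drawn here, read from left to right, is a hetero-Diels-Alder reaction of a heterodiene with an alkene. Now take the two molecules in turn. What do you see in `[CH2:6]=[CH:2][C:5](=[O:1])C(F)(F)F`? You see a chain of four atoms, O1, C5, C2 and C6, with double bonds at C5-O1 and C6-C2 and a single bond at C2-C5. C5 carries the trifluoromethyl group, C2 carries one hydrogen, and C6 is a methylene end. And in `[CH2:9]=[CH:8]OCC`? The double bond is C9-C8. C8 carries one hydrogen and the oxygen of the ethoxy group, and C9 is a methylene end.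

What has to happen between them? Two bonds form. C6-C9 forms between the two methylene ends, and O1-C8 forms between the carbonyl oxygen and the carbon that bears the ethoxy group. No bond breaks outright. So what becomes of the double bonds? C5-O1 drops to a single bond, C6-C2 drops to a single bond, and C9-C8 drops to a single bond. C2-C5 rises to a double bond. At the saddle point the reacting atoms form a ring of six atoms, and the shape is exo.

What is new in `CCO[C@H:8]1[CH2:9][CH2:6][CH:2]=[C:5](C(F)(F)F)[O:1]1`? You now have a six-membered ring of one oxygen and five carbons, with one carbon-carbon double bond in it. C5 now bears the trifluoromethyl group and O1 beside its double bond to C2, and C8 now bears the ethoxy group, O1, C9 and one hydrogen.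

Barriers from the separated molecules, in electronic energy, in the gas phase, on geometries optimised at B3LYP-D3(BJ)/def2-SVP. Between B3LYP-D3(BJ)/def2-SVP and B3LYP-D3(BJ)/def2-TZVP this step's barrier moves by +3.3 kcal/mol: from 5.3 kcal/mol to 8.6 kcal/mol. The class's own record, 153 steps computed alike: a median move of +3.8 kcal/mol, eight of ten from +3.0 kcal/mol to +4.5 kcal/mol: this step lies inside that span. What to allow for on a next step of this class computed alike: 0.8 kcal/mol around the barrier at B3LYP-D3(BJ)/def2-SVP with the class's median added, as in eight of ten or more of these steps. This step's own sum, 9.1 kcal/mol, misses its barrier at B3LYP-D3(BJ)/def2-TZVP by 0.5 kcal/mol: within the allowance; with nothing added the two barriers lie 3.3 kcal/mol apart; this step is itself among the 153 steps counted.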